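`C[C:3](=[O:4])[C:5](C(F)F)=[C:7]=[O:9].CS(=O)(=O)/[N:2]=[CH:8]/C>>CS(=O)(=O)[N:2]1[C:7](=[O:9])[C:5](C(F)F)=[C:3](C)[O:4][C@@H:8]1C`

`C[C:3](=[O:4])[C:5](c1ncco1)=[C:7]=[O:9].CS(=O)(=O)/[N:2]=[CH:8]/C>>CS(=O)(=O)[N:2]1[C:7](=[O:9])[C:5](c2ncco2)=[C:3](C)[O:4][C@H:8]1C`

The pair shown is made of two reactions of a single class: from left to right as drawn, a [4+2] cycloaddition of an alpha-oxoketene with an imine to a 2,3-dihydro-1,3-oxazin-4-one each time.

The single change between the two structures is the group on C5: the difluoromethyl member carries a difluoromethyl group there, and the oxazol-2-yl member carries an oxazol-2-yl ring, attached through the ring carbon between the ring nitrogen and the ring oxygen. On the left-hand side of each reaction stand two separate molecules. One is the alpha-oxoketene, in which C5 is doubly bonded to C7, C7 is doubly bonded to O9, and C5 also bears an acetyl group with its carbonyl carbon C3 and oxygen O4. The other is an imine, the same in both members, with a methanesulfonyl group on N2 and a methyl group on C8. On the right-hand side stands one molecule with a six-membered ring. The ring runs through N2, C7, C5, C3, O4 and C8. The right-hand side has two bonds that the left-hand side lacks: O4-C8 and C7-N2. No pair of atoms bonded on the left is separated on the right. O4-C3, C5-C7 and C8-N2 each drops to a single bond, and C3-C5 rises to a double bond. On both sides the changed group sits directly on C5, an atom whose bonds change: on the left C5 stands between C3 and C7, and on the right it is a ring atom next to C3 and C7, with C7 an end of the new bond to N2.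

Two reaction energies within 1.0 kcal/mol of each other are too close to call; otherwise the more negative one is named as the lower; the reaction energies compared come from the single level B3LYP-D3(BJ)/def2-SVP, for the gas phase; the structures of reactants and products were optimised once, at B3LYP-D3(BJ)/def2-SVP, and their harmonic frequencies come from that level too; right-hand side less left-hand side, taken between the separate, relaxed molecules of the two sides: that is either member's reaction energy; the conditions behind a free energy are an ideal gas at 1 atm for each molecule, and 298.15 K; a product that is one molecule has less free motion than the two reactants had, and only the free energy counts that loss of entropy. The reaction energies in electronic energy are -41.9 kcal/mol (the difluoromethyl member) and -39.7 kcal/mol (the oxazol-2-yl member); the two differ by 2.2 kcal/mol, with the difluoromethyl member the lower. For the reaction energy in free energy the calculation returns -19.4 kcal/mol for the difluoromethyl member and -19.9 kcal/mol for the oxazol-2-yl member; neither is named as the lower, since 0.5 kcal/mol is too close to call. The oxazol-2-yl member's reaction energy less the difluoromethyl member's equals the energy of an exchange on paper, in which the oxazol-2-yl member's reaction runs forwards and the difluoromethyl member's backwards. The shifts from electronic energy to free energy are +22.5 kcal/mol (the difluoromethyl member) and +19.8 kcal/mol (the oxazol-2-yl member): the difference goes from +2.2 kcal/mol to -0.5 kcal/mol, a change of 2.7 kcal/mol. Within the class (40 counted pairs from 35 reactions), this change of the kind of energy shifts a reaction energy by 20.2 kcal/mol and the difference within a pair by 0.4 kcal/mol, median sizes; in eight pairs out of ten the difference changes by at most 1.0 kcal/mol; ranking is possible in electronic energy for 29 pairs: in free energy the ranking comes out the same in 26, opposite in none, too close to call in 3; this pair was itself counted. On a further pair from this class, the difference in electronic energy is kept as the estimate in free energy, with 1.0 kcal/mol either way covering eight cases out of ten; in 26 of the 29 ranked pairs the lower member stays the same; for a single reaction energy the median shift is 20.2 kcal/mol, two times the difference's 0.4 kcal/mol or more; the 1.0 kcal/mol reflects how the differences scatter, not how accurate the harmonic treatment is. Held against that rule, this pair's difference changes by 2.7 kcal/mol, outside the rule's 1.0 kcal/mol; the difluoromethyl member lies lower in electronic energy, while in free energy no lower member can be named.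

How often such an estimate holds was counted on some computed cases of the class; for further cases it may hold less often.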